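The reactant `C=c1o[c:7](=C)[c:9]([OH:6])[cH:4]1` is a five-membered ring that holds one oxygen atom. C7 sits next to that ring oxygen and carries an exocyclic methylene group. C9, its neighbour in the ring, carries the hydroxyl group through O6. C4 is the ring carbon beyond C9 and carries one hydrogen atom. A second methylene-bearing carbon closes the ring between C4 and the ring oxygen. In the product `[H]/[O+:6]=[C-:9]\[CH:4]1C(=C)O[C:7]1=C` the ring has four members, and C9 stands outside it as a substituent on C4, still bonded to O6. As drawn, C7-C4 forms and C9-C7 breaks. C7, C9 and C4 are the reacting atoms, and at the transition state they make up a ring of three atoms.

The forecaster pictured the step as a shift of C7 from C9 to C4 through a bridged arrangement. It reasoned that C7 would be partly bonded to both carbons at once, so the two bonds should change in step. The forecaster judged the product to be costly, since it would combine a small ring with a carbene carbon at C9. The reactant was thought to be the comfortable end of the path. From this the forecaster concluded that the transition state should look like the product. It thought that no hidden intermediate or shelf would interrupt the path. The forecaster argued that the barrier would have to exceed the cost of the product and pay an extra charge for closing the ring at the saddle.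

Two conventions come ahead of the numbers. For everything that follows, energies are given in electronic energy at B3LYP-D3(BJ)/def2-SVP in the gas phase, unless something else is named, and a barrier is counted from the minimum at the reactant end of the path. As for the bonds, bond orders are Wiberg bond orders in the IAO basis.

The path is now followed from the reactant end. The thing to look at near the start of the stretch is the distance from C7 to C4 across the ring, next to the bond that still joins C7 to C9: the calculation finds that at 5% of the stretch of the path in which the bonds change the electronic energy at B3LYP-D3(BJ)/def2-SVP in the gas phase is 46.7 kcal/mol above the minimum at the reactant end of the path, with C7-C4 at 2.08 Å (bond order 0.05), C9-C7 at 1.53 Å (0.97).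

Where does the top of the path lie? According to the calculation, the transition state lies at 61% of the stretch of the path in which the bonds change. On this position: the blind forecast that the transition state would be late holds: judged by how far the bond changes have come, the transition state is late.

How high is that top? The calculation gives a barrier in electronic energy above the minimum at the reactant end of the path at B3LYP-D3(BJ)/def2-SVP in the gas phase that comes to 97.1 kcal/mol. A single-point energy on the same geometries gives a barrier in electronic energy above the minimum at the reactant end of the path at ωB97M-V/def2-TZVP//B3LYP-D3(BJ)/def2-SVP in the gas phase that comes to 91.4 kcal/mol. On the height: the blind forecast of 58.0 kcal/mol for the barrier in electronic energy above the minimum at the reactant end of the path at B3LYP-D3(BJ)/def2-SVP in the gas phase was 39.1 kcal/mol too low.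

Beyond the saddle the same distances are worth a second look, now on the product side of the path: at 76% of the stretch of the path in which the bonds change the electronic energy at B3LYP-D3(BJ)/def2-SVP in the gas phase is 94.4 kcal/mol above the minimum at the reactant end of the path, with C7-C4 at 1.59 Å (bond order 0.81), C9-C7 at 1.96 Å (0.26).

What remains is the sequence in which the forming and the breaking bond change, and then the form of the path. For the new bond, C7-C4 is half changed at 46% of the stretch of the path in which the bonds change; for the old one, C9-C7 is half changed at 56% of that stretch. On the sequence: the blind forecast that the two bonds would change together along the path has the numbers leaning against it: they put C7-C4 ahead, though not by enough on every measure for a firm call. On the form of the path: the forecast that the path would run in one stage holds: the path has a single stage.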